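Start with the groups that sit on the reacting atoms in this drawing: `Cl[C:9]#[N+:1][N-:6]c1ccccc1.CN(C)[C:5]#[N:3]>>CN(C)[c:5]1[n:6](-c2ccccc2)[n:1][c:9](Cl)[n:3]1`. The step drawn here, read from left to right, is a 1,3-dipolar cycloaddition of a nitrile imine to a nitrile. What do you have on the left? One partner is a chain of three atoms, C9, N1 and N6, with a triple bond C9-N1 and a single bond N1-N6. The drawing puts a positive formal charge on N1 and a negative formal charge on N6. Chlorine sits on C9, a phenyl ring sits on N6, and N1 carries no substituent. The other partner is dimethylcyanamide: C5 carries a dimethylamino group and a triple bond to N3, and N3 carries nothing else. What do you have on the right? You have one molecule with no formal charges, a triazole, whose five-membered ring holds two carbons and three nitrogens. Going round that ring, you meet C5, N6, N1, C9 and N3, and then C5 again. Of its three nitrogens, N6 alone bears a substituent. Which bonds are new? There are two: C9-N3 forms and N6-C5 forms. You can read the pairing straight off the labels: the carbon bearing chlorine bonds to the nitrogen of the cyano group, and the nitrogen bearing phenyl bonds to the carbon bearing the dimethylamino group. Which bonds are gone? None is drawn as breaking. C9-N1 and N3-C5 are triple in the drawing on the left, and on the right each is a bond of the ring. Only the level of the energy changes: the geometries are those of B3LYP-D3(BJ)/def2-SVP; reaction energies are differences between the separate, relaxed molecules of the two sides; the energies are electronic, in the gas phase. At B3LYP-D3(BJ)/def2-SVP this step's reaction energy is -87.1 kcal/mol; at ωB97M-V/def2-TZVP it is -92.6 kcal/mol; that is a shift of -5.5 kcal/mol. Among the 63 steps counted for this class, the shift has its median at -1.9 kcal/mol; -3.8 kcal/mol to -0.7 kcal/mol holds eight of ten; among those counted, this step lies under that span. For a further step in this class, the reaction energy at ωB97M-V/def2-TZVP is estimated as the one at B3LYP-D3(BJ)/def2-SVP less 1.9 kcal/mol, give or take 1.9 kcal/mol, that span's farthest reach from its median; the margin tells how well the one level can stand in for the other in this class, not how accurate either is. Worked on this step, -87.1 kcal/mol less 1.9 kcal/mol makes -89.0 kcal/mol, where ωB97M-V/def2-TZVP gives -92.6 kcal/mol, a gap of 3.6 kcal/mol, outside the margin.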